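Problem. A five-membered ring lactone carries an imine unit whose carbon holds one hydrogen, and that hydrogen is to be found on the neighbouring nitrogen in the product: `O=C1C[N:5]=[CH:6]O1>>O=C1C[NH:5][C-:6]=[O+]1`. How high is the barrier for this step, and what kind of transition state does it have, judged by how far the changing bonds have come? On the convention: what follows is electronic energy with zero-point energy at B97-D3/def2-mSVP in the gas phase wherever nothing else is named, with each barrier counted from the reactant as the data set optimised it. The energies at B97-D3/def2-mSVP are those of the data set of Grambow, Pattanaik and Green; the set checked that the motion of the imaginary mode fits the bonds that change and reports no path followed down from the saddle point; bond orders, charges and any energy named at B3LYP-D3(BJ)/def2-SVP are ours, on the data set's geometries.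

Solution. Read the two drawings side by side. In the reactant, H6 is bonded to C6, and C6 is double-bonded to N5 and single-bonded to the ring oxygen. In the product, the former H6 is bonded to N5, while C6 has no hydrogen, bears a formal negative charge and is drawn with a double bond to a positively charged ring oxygen. So C6-H6 breaks and N5-H6 forms. N5-C6 drops to a single bond, and the bond from C6 to the ring oxygen rises to a double bond as drawn. The rest of the ring keeps its atoms and its bonding pattern.

N5 and C6 are direct neighbours, so the hydrogen has to bridge two bonded atoms, and the reacting atoms H6, C6 and N5 form a ring of three. Where does H6 sit in that triangle? The calculation gives 1.27 Å for N5-H6 and 1.30 Å for C6-H6 at the transition state. For scale, the calculation gives a C6-H6 distance of 1.09 Å in the reactant as the data set optimised it and an N5-H6 distance of 1.01 Å in the product as the data set optimised it. The vibrational analysis of the saddle point gives a single imaginary frequency of 1653i cm-1.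

How much bonding does H6 keep to each neighbour? A word on terms: by bond order is meant the Wiberg bond order in the IAO basis, by charge the IAO charge, at B3LYP-D3(BJ)/def2-SVP on the data set's geometries. The saddle point shows a C6-H6 bond order of 0.46 at the transition state and an N5-H6 bond order of 0.42. The bond between the two heavy atoms shows an N5-C6 bond order of 1.60. Which of the two bonds to hydrogen has come further? On that point, at the transition state, C6-H6 and N5-H6 are about equally far along. On the average of both, the two forming and breaking bonds have made 48% of their change in bond order on average at the transition state, and this is a central transition state.

Does the hydrogen carry charge in the triangle? The calculation gives H6 with a charge of 0.17 e in the reactant as the data set optimised it and, at the saddle point, H6 with a charge of 0.29 e at the transition state.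

What does the product cost against the reactant? The calculation gives a reaction energy of 29.7 kcal/mol in electronic energy with zero-point energy at B97-D3/def2-mSVP in the gas phase (between the two sides as the data set optimised them). How high is the climb itself? The calculation gives a 71.2 kcal/mol barrier in electronic energy with zero-point energy at B97-D3/def2-mSVP in the gas phase (above the reactant as the data set optimised it). For the way back, the calculation gives a reverse barrier of 41.5 kcal/mol in electronic energy with zero-point energy at B97-D3/def2-mSVP in the gas phase (above the product as the data set optimised it).

The answer: a barrier of 71.2 kcal/mol in electronic energy with zero-point energy at B97-D3/def2-mSVP in the gas phase (above the reactant as the data set optimised it); a central transition state.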